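How high is the barrier for this step? The step is this: `[RhH:3]<-1(<-[C-]#[O+])(<-[CH:4](=[CH2:2]1)C[C@]1(Cc2c(c(c(c(OCC(=O)O)c2)Cl)Cl)C1=O)C)(<-[C-:5]#[O+])<-[P](C1CCCCC1)(C1CCCCC1)C1CCCCC1>>[Rh:3](<-[C-]#[O+])(<-[C-:5]#[O+])([C@@H:4](C[C@]1(C)C(=O)c2c(Cl)c(c(cc2C1)OCC(O)=O)Cl)[CH3:2])<-[P](C1CCCCC1)(C1CCCCC1)C1CCCCC1` What happens here is an insertion of an alkene into a rhodium-hydrogen bond that gives the branched alkyl. In the drawing C2-H3 forms while Rh3-H3 and Rh3-C2 break. The ligands of Rh3 at the start include tricyclohexylphosphine and two carbon monoxide ligands. Rh3 also holds H3 as a hydride and, side-on, the alkene of C2 and C4. C2 is the terminal carbon, and C4 carries a methylene link to a quaternary carbon with a methyl group, which sits in a five-membered ketone ring fused to a benzene ring bearing chlorine atoms and an oxyacetic acid chain. The alkene starts turned across the bond from Rh3 to H3 and must line up on the way. Behind both geometries and energies stands OrbMol v2, a neural network potential.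

The forecaster saw the drawing, the kind of step and a note on the starting form, and no number. It read the start as a crowded rhodium hydride with a filled valence shell, in which the carbon monoxide ligands pulled electron density off the metal and left the alkene weakly held and easy to turn, while the strongly donating, very bulky phosphine pushed the alkene away. It charged a cost for rotating the alkene until C2, C4, Rh3 and H3 lay in almost one plane, then added a moderate amount for the insertion itself and a further penalty, since delivering H3 to the terminal C2 put the metal on the secondary C4, whose side chain leads to the quaternary ring carbon. For the end it pictured an unsaturated square-planar alkyl, where strong new bonds to carbon replaced the metal-hydride bond and the hold on the alkene, and where relief of crowding offset a strained secondary alkyl, giving a step slightly downhill. It placed the saddle point somewhat early, with the bond from Rh3 to H3 only slightly stretched and the forming bond from C2 to H3 still long.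

OrbMol v2 aims to copy ωB97M-V/def2-TZVPD; a small network trained at this level on similar steps corrected its electronic energies. The results follow the path from start to end, energies first. Counting starts at the first minimum, with gas-phase electronic energy. The computation finds a saddle point 21.4 kcal/mol above the start. The barrier comes from one starting conformer. On the barrier the forecaster said 12.0 kcal/mol, which is 9.4 kcal/mol too low. The step ends 5.6 kcal/mol above its start, and the forecast of -2.0 kcal/mol for the end minus the start lay 7.6 kcal/mol too low. The second minimum then faces a barrier that comes to 15.8 kcal/mol for the way back.

The geometry begins with the hydrogen in transit. Rh3-H3 is 1.56 Å in the first minimum and 1.62 Å at the saddle, and on Rh3-H3 at the transition state the forecaster said 1.63 Å, which is 0.01 Å too long. C2-H3 is 1.56 Å in the transition state and 1.09 Å in the second minimum, and on C2-H3 in the transition state the forecaster gave 1.70 Å, which is 0.14 Å too long. The remaining distances and angles describe the atoms around the metal. Rh3-C2 measures 2.28 Å at the transition state, and Rh3-C4 comes to 2.19 Å at the saddle. C4-C2 reads 1.42 Å at the transition state, against 1.39 Å in the first minimum and 1.53 Å in the second minimum. Rh3-C5 is 1.92 Å in the first minimum and 1.97 Å at the transition state. The angle C4-Rh3-H3 measures 76° at the saddle point, and the angle Rh3-H3-C2 is 92° at the saddle.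

Limits on these numbers remain. Forms with the ligands rearranged were not computed. Zero-point energy is missing from the electronic energies, while a hydrogen moves in this step. Just this one step of the cycle was calculated.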